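The ring in which the bonds change is made of five reacting atoms at the saddle point, and those atoms carry their labels in `[CH2:4]=[S+:8][O-:1].C/[CH:7]=[CH:5]\c1cccc(C#N)c1>>C[C@H:7]1[CH2:4][S:8][O:1][C@H:5]1c1cccc(C#N)c1`. On the left stands a chain of three atoms, `[CH2:4]=[S+:8][O-:1]`: the methylene carbon C4 is doubly bonded to the sulfur S8, which bears a formal positive charge, and S8 is singly bonded to O1, which bears a formal negative charge. The other reactant, `C/[CH:7]=[CH:5]\c1cccc(C#N)c1`, has a double bond between C7 and C5, with its two substituents drawn cis. C7 carries a methyl group. C5 carries an aryl ring, and the cyano group stands meta to that point of attachment. Reading the labels across the arrow, the two ends of the chain each find an alkene carbon: C4 is bonded to C7 in the product, and O1 is bonded to C5. Two bonds form in this step, C4-C7 and O1-C5. C4-S8 drops to a single bond, and C7-C5 drops to a single bond. S8-O1 is drawn as a single bond on both sides of the arrow. The product, `C[C@H:7]1[CH2:4][S:8][O:1][C@H:5]1c1cccc(C#N)c1`, carries no formal charge on any atom as drawn. Its new ring has five members, running C7, C4, S8, O1, C5 and back to C7, so sulfur and oxygen are neighbours in it. C7 and C5 are drawn as stereocentres, each keeping its substituent. No bond of the cyano group or of the aryl ring changes. The transition state of this step is endo. How high is the barrier to this ring closure?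

No structure was relaxed in a solvent: each number there rests on single points at the gas-phase geometries and is set against the gas phase; energies are electronic, at B3LYP-D3(BJ)/def2-SVP, the barrier counted from the complex of the two partners; 0.5 kcal/mol or less counts as about the same. For this step the calculation gives a barrier of 16.6 kcal/mol in the gas phase. The saddle point in question joins C4 to C7 and O1 to C5. In the conductor-like model acetonitrile lowers the barrier by 1.4 kcal/mol and toluene lowers it by 0.7 kcal/mol. The methyl group on C7 and the aryl ring on C5 stand outside the ring of the product as drawn. In SMD acetonitrile lowers the barrier by 2.0 kcal/mol and toluene lowers it by 1.0 kcal/mol. The two continuum models part most for acetonitrile: SMD gives a barrier 0.6 kcal/mol lower than the conductor-like model. Charges are IAO charges. The labelled atoms are the methylene carbon C4, the sulfur S8 and the oxygen O1 of the chain and the alkene carbons C7 and C5, and at them C4-C7 and O1-C5 form while C4-S8 drops to a single bond and C7-C5 drops to a single bond. At the transition state the labelled atoms bear 0.46 e less charge, signs aside, than at the reactant end of the path. In every 100 steps computed alike whose labelled atoms bear over 0.10 e less charge, signs aside, at the transition state, acetonitrile in the conductor-like model lowers the barrier in 31, raises it in 34 and leaves it about the same in 35: this step belongs to the 31 with the lower barrier; in SMD acetonitrile lowers this step's barrier. This step's gas-phase barrier is better taken from ωB97M-V/def2-TZVP, which on the same geometries gives 25.7 kcal/mol.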